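Look at the drawing with me, and take the methoxymethyl case: `COC[N:6]=[N+:2]=[N-:3].C[C:4]#[C:7]c1ccco1>>COC[n:6]1[n:2][n:3][c:7](-c2ccco2)[c:4]1C`. Which groups sit on the reacting atoms? The azide nitrogen N6 carries the methoxymethyl group, C4 of the alkyne carries a methyl group, and C7 carries the furan ring. You can see that two bonds form, N6-C4 and N3-C7, and that the product `COCn1nnc(-c2ccco2)c1C` holds a new ring of five atoms.

Now the one change. In the other member the azide is `C[N:6]=[N+:2]=[N-:3]`, with a plain methyl group on N6, and the alkyne `CC#Cc1ccco1` stays as it is. The varied group stands directly on N6, an atom that gains a bond. The methoxymethyl group puts an oxygen one carbon away from N6.

What would you forecast from the structures alone? The forecaster reasoned that this oxygen would draw a little electron density out of the azide. It expected that pull to help the azide accept electrons from the alkyne. The forecaster thought the intervening methylene would weaken the effect. It judged that the extra size of the group would cancel part of the gain. The forecaster concluded that the methoxymethyl member would have a marginally lower barrier and that the two barriers would be about the same.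

Here the level is ωB97M-V/def2-TZVP//B3LYP-D3(BJ)/def2-SVP in the gas phase, energies are told in electronic energy and a barrier is measured from the separated molecules, save where something else is named. The blind forecast that the two barriers would come out about the same does not hold: the barrier in electronic energy above the separated molecules at ωB97M-V/def2-TZVP//B3LYP-D3(BJ)/def2-SVP in the gas phase for the methyl member, 21.5 kcal/mol, is higher than that for the methoxymethyl member, 19.1 kcal/mol. On the size of the gap, the blind forecast of 0.6 kcal/mol for the gap between the two barriers in electronic energy above the separated molecules at ωB97M-V/def2-TZVP//B3LYP-D3(BJ)/def2-SVP in the gas phase came out 1.8 kcal/mol too small. In the calculation, the barrier in electronic energy above the separated molecules at ωB97M-V/def2-TZVP//B3LYP-D3(BJ)/def2-SVP in the gas phase of the methoxymethyl member lies 2.4 kcal/mol below that of the methyl member.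

What do the two transition states look like? The group stands on N6. The bond to ask about next is N6-C4. The methyl member shows N6-C4 at 2.18 Å at the transition state of the methyl member, and the methoxymethyl member shows N6-C4 at 2.21 Å at the transition state of the methoxymethyl member.

Now turn to the other new bond, N3-C7, between the terminal nitrogen and the carbon that bears the furan ring. How do the two distances stand within each member? N6-C4 at the transition state of the methyl member, 2.18 Å, is shorter than N3-C7, 2.23 Å, and N6-C4 at the transition state of the methoxymethyl member, 2.21 Å, and N3-C7, 2.21 Å, are about the same.

For progress and charge, charges are IAO charges and bond orders are Wiberg bond orders in the IAO basis, at B3LYP-D3(BJ)/def2-SVP. How far has each bond come? At the transition state of the methyl member, N6-C4 and N3-C7 are about equally far along, and at the transition state of the methoxymethyl member, N3-C7 and N6-C4 are about equally far along. What charge sits on N6 itself? The charge on N6 at the transition state of the methoxymethyl member, -0.24 e, is more negative than that at the transition state of the methyl member, -0.21 e. And the remaining reacting atoms? The two members are about the same in the N3-C7 distance, the charge on N3, the charge on C4 and the charge on C7, all at the transition state.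

Where on the path do you find the saddle points? The transition state is early in both members. And where does the step end? The reaction energy in electronic energy between the separate, relaxed molecules of the two sides at ωB97M-V/def2-TZVP//B3LYP-D3(BJ)/def2-SVP in the gas phase for the methyl member, -75.8 kcal/mol, and that for the methoxymethyl member, -75.3 kcal/mol, are about the same.

One last comparison: the barrier in electronic energy above the separated molecules at B3LYP-D3(BJ)/def2-SVP in the gas phase for the methyl member, 16.4 kcal/mol, is higher than that for the methoxymethyl member, 13.6 kcal/mol.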